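How far along its path does the saddle point of this step lie, and where does that place the step among others of its class?

In `C[O:1][C:3][CH2:8]F>>C[O:1]/[CH:3]=[CH:8]\F`, the reacting atom C3 carries a methoxy group, bound through O1, and its other neighbour is C8. On the left of the arrow C3 has these two neighbours and nothing else, and no hydrogen stands on it. C8, the atom next to it, bears a fluorine atom, the hydrogen H8 and one further hydrogen that has no label. The methyl group sits on O1, one atom away from C3. The step drawn here, read from left to right, is a 1,2-shift of hydrogen in a singlet carbene.

Both sides of the arrow hold the same atoms: three carbons, one oxygen, one fluorine and the same hydrogens, so reactant and product are isomers. One hydrogen changes its place, and that hydrogen is H8, which moves from C8 to the neighbouring atom C3. Between these named atoms one bond forms and one breaks: H8-C3 forms, and H8-C8 breaks. The moving hydrogen thus starts on the carbon that bears the fluorine and ends on the carbon that bears the methoxy group. C8-C3 is drawn as a single bond on the left, and on the right it rises to a double bond. O1-C3 is drawn as a single bond on both sides. The fluorine atom stays on C8 throughout, the unnamed hydrogen stays on C8 as well, and the methoxy group stays on C3. Neither structure as drawn contains a ring. The product is an alkene with three neighbours on each of its two carbons. C3 now has O1, the former H8 and C8 around it. C8 has the fluorine atom, the unnamed hydrogen and C3 around it. Each end of the new double bond therefore carries one hydrogen and one atom other than carbon or hydrogen, oxygen at C3 and fluorine at C8.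

How far a bond has come means the share that it has made of its change in Wiberg bond order between the path's two ends; energies are electronic, at B3LYP-D3(BJ)/def2-SVP, in the gas phase, counted from the minimum at the reactant end of the path. The step has a barrier of 18.3 kcal/mol and a reaction energy of -46.2 kcal/mol. The saddle point has H8-C3 at 1.36 Å (bond order 0.40) and H8-C8 at 1.32 Å (bond order 0.48). On the mean the two forming and breaking bonds have come 45% of their way at the saddle point; the 74 steps of its class computed alike show a median of 48%, eight of ten between 38% and 52%: this step lies inside that span. Cut in two at their median reaction energy, -53.6 kcal/mol, these steps part so: the more downhill half has its saddle points at a median of 44%, the other half at 51%: in this class the bonds have come less far at the saddle points of the more downhill steps; this step is of the less downhill half. Its class beside two others computed alike, in the order of their median reaction energies; each gives that median and the median of how far the bonds have come at the saddle points: this step's class, 74 steps: -53.6 kcal/mol, 48%; a hetero-Diels-Alder reaction of a heterodiene with an alkene, 153 steps: -28.7 kcal/mol, 36%; a [1,5]-sigmatropic shift of a silyl group around a cyclopentadiene ring, 209 steps: +1.8 kcal/mol, 51%. On a next step of this step's class allow for 10 points to either side of the class's median: eight of ten or more of its steps lie within that; less far the more downhill that next step is.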